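The bonds to be made and broken in `CC[CH2:4][C:7]1([S@@:6](C)=[O:3])CCC1>>CC[CH:4]=[C:7]1CCC1.C[S:6][OH:3]` are H4-O3, which forms, and H4-C4 and C7-S6, which break. As drawn, from left to right, this step is a sulfoxide syn elimination. The reactant `CC[CH2:4][C:7]1([S@@:6](C)=[O:3])CCC1` is a sulfoxide built on a four-membered carbon ring. C7 is a ring carbon that bears no hydrogen: beyond its two ring neighbours it holds S6 and C4. S6 is the sulfur of the sulfinyl group, with O3 doubly bonded to it and a methyl group as its third substituent, and it is a stereocentre as drawn. C4 is the methylene carbon of the propyl chain; it carries H4, another hydrogen and an ethyl group. O3 and C4 are linked through S6 and C7, and H4 passes from C4 to O3 in the same step. In the alkene `CC[CH:4]=[C:7]1CCC1`, C4-C7 rises to a double bond, with C4 bearing the ethyl group and one hydrogen. The other product, `C[S:6][OH:3]`, has S6 bound to the methyl group and to O3, which now bears the former H4; S6-O3 drops to a single bond. Gas phase, electronic energies, barriers from the reactant at its lowest located minimum; the geometries come from B3LYP-D3(BJ)/def2-SVP. Between B3LYP-D3(BJ)/def2-SVP and B3LYP-D3(BJ)/def2-TZVP this step's barrier moves by +6.2 kcal/mol: from 26.2 kcal/mol to 32.4 kcal/mol. In its class 121 steps are computed alike, median move +6.1 kcal/mol; eight of ten of those steps lie between +5.0 kcal/mol and +7.2 kcal/mol: this step lies inside that span. In eight of ten or more of these steps the class's median, added to the barrier at B3LYP-D3(BJ)/def2-SVP, gave the barrier at B3LYP-D3(BJ)/def2-TZVP to within 1.1 kcal/mol: on a next step of the class computed alike allow for that much. By themselves this step's two barriers differ by 6.2 kcal/mol; after the median is added the sum, 32.3 kcal/mol, stands 0.1 kcal/mol away, within the allowance. This step does not belong to the 121 steps counted.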